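Let us begin at the reactant end of the path, where you have two separate molecules and all the bonds are as drawn. The reaction you are going to follow is `C[N+:4](=[CH2:3])[CH2-:6].COCC[C:9]#[CH:1]>>COCC[C:9]1=[CH:1][CH2:3][N:4](C)[CH2:6]1`. As drawn, from left to right, this step is a 1,3-dipolar cycloaddition of an azomethine ylide to an alkyne.

Take the left-hand partner. N4 carries a methyl group and a formal positive charge. It is double-bonded to C3 and single-bonded to C6, and C6 carries the formal negative charge. Now take the right-hand partner. C1 is the terminal carbon of the triple bond and holds a hydrogen. C9 is the other carbon of that triple bond, and it carries a two-carbon chain that ends in a methoxy group.

Now read the product and compare it with both partners, atom by atom. C3 is joined to C1 there, and C6 is joined to C9, so a five-membered ring closes through C1, C3, N4, C6 and C9. You can say it bond by bond: C3-C1 forms, C6-C9 forms, C3-N4 drops to a single bond. C1-C9 is drawn as a double bond in the product. The formal charges are gone, N4 keeps its methyl group, and the chain stays on C9. Those are the atoms to keep your eye on.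

Two conventions, so that you can read what comes. By bond order is meant the Wiberg bond order in the IAO basis. What follows is electronic energy at B3LYP-D3(BJ)/def2-SVP in the gas phase, with each barrier counted from the complex of the two partners, wherever nothing else is named.

Look at the gap between C3 and C1 and the gap between C6 and C9. At 25% of the stretch of the path in which the bonds change, the electronic energy at B3LYP-D3(BJ)/def2-SVP in the gas phase is 2.7 kcal/mol above the complex of the two partners, with C3-C1 at 2.54 Å (bond order 0.20), C6-C9 at 2.52 Å (0.19).

Where does the transition state lie? The two forming bonds have made 17% of their change in bond order at the transition state, on average: by that measure (under 40% early, over 60% late) it is early; where it lies on the way, in per cent of the stretch, is another measure.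

How high is that saddle point, then? The computed climb is a barrier that comes to 2.7 kcal/mol above the complex of the two partners, in electronic energy at B3LYP-D3(BJ)/def2-SVP in the gas phase, and beside it stands a barrier that comes to 3.9 kcal/mol above the complex of the two partners, in electronic energy at ωB97M-V/def2-TZVP//B3LYP-D3(BJ)/def2-SVP in the gas phase.

Which of the two new bonds has come further at the transition state? At the transition state, C3-C1 and C6-C9 are about equally far along.

And do C3-C1 and C6-C9 change one after the other, or together? Along the path C3-C1 and C6-C9 change together. Along the path the bonds change in one stage.

Where along the stretch does each new bond reach the middle of its change? C3-C1 has made half of its change by 50% of the stretch of the path in which the bonds change, and C6-C9 has made half of its change by 51% of that stretch.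

Now move on along the path and read C3-C1 and C6-C9 again. At 96% of the stretch of the path in which the bonds change, the electronic energy at B3LYP-D3(BJ)/def2-SVP in the gas phase is 62.8 kcal/mol below the complex of the two partners, with C3-C1 at 1.64 Å (bond order 0.96), C6-C9 at 1.62 Å (0.94).

The path goes on beyond the point at 96% of that stretch: the energy there is still 17.7 kcal/mol above the minimum at the product end of the path. The calculation gives a reaction energy that comes to -80.5 kcal/mol between the minima at the two ends of the path, in electronic energy at B3LYP-D3(BJ)/def2-SVP in the gas phase.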